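In `[CH2:4]=[CH:3]/[CH:2]=[CH:5]/C` a methyl group sits on C5, at one end of the diene, and the other end, C4, is an unsubstituted methylene. In `[O:7]=[CH:8]c1cccc(F)c1` the aldehyde carbon C8 bears a phenyl ring with a fluorine meta to C8, and O7 carries no group. The step joins the two: `C/[CH:5]=[CH:2]/[CH:3]=[CH2:4].Fc1cccc([CH:8]=[O:7])c1>>C[C@H:5]1[CH:2]=[CH:3][CH2:4][O:7][C@@H:8]1c1cccc(F)c1`.

The step drawn here, read from left to right, is a hetero-Diels-Alder reaction of a diene with a heterodienophile.

What has to change between the two sides? Two bonds form, C5-C8 and C4-O7, and a six-membered ring closes through C5, C2, C3, C4, O7 and C8. C2-C3 rises to a double bond, while C5-C2, C3-C4 and C8-O7 each drop to a single bond. In the product the methyl-bearing C5 stands next to C8 with its fluorophenyl ring, and O7 links C8 to C4.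

On which structures do the energies stand? The saddle point and the minima on both sides were optimised at B3LYP-D3(BJ)/def2-SVP. At the saddle point the reacting atoms form a ring of six atoms, and the shape is exo. Each other level in this text is a single point on those optimised structures.

How high is the barrier, and what does each level make of it? Here the level is B3LYP-D3(BJ)/def2-SVP in the gas phase, energies are told in electronic energy and a barrier is measured from the separated molecules, save where something else is named. The calculation gives the step a barrier of 22.1 kcal/mol at B3LYP-D3(BJ)/def2-SVP in the gas phase, in electronic energy, above the separated molecules. The first single point yields a barrier of 31.2 kcal/mol at B3LYP/6-31G(d)//B3LYP-D3(BJ)/def2-SVP in the gas phase, in electronic energy, above the separated molecules. The second single point yields a barrier of 27.6 kcal/mol at ωB97X-D/6-311+G(d,p)//B3LYP-D3(BJ)/def2-SVP in the gas phase, in electronic energy, above the separated molecules.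

What separates the two ends of the step? On the optimised structures the step has a reaction energy of -20.6 kcal/mol at B3LYP-D3(BJ)/def2-SVP in the gas phase, in electronic energy, between the separate, relaxed molecules of the two sides. The first single point comes to a reaction energy of -12.3 kcal/mol at B3LYP/6-31G(d)//B3LYP-D3(BJ)/def2-SVP in the gas phase, in electronic energy, between the separate, relaxed molecules of the two sides. The second comes to a reaction energy of -22.6 kcal/mol at ωB97X-D/6-311+G(d,p)//B3LYP-D3(BJ)/def2-SVP in the gas phase, in electronic energy, between the separate, relaxed molecules of the two sides.

How far apart, then, do the barriers lie, each taken against the level of the geometry? For the first single point, set against B3LYP-D3(BJ)/def2-SVP, B3LYP/6-31G(d)//B3LYP-D3(BJ)/def2-SVP raises the barrier, counted from the separated molecules, by 9.1 kcal/mol; both barriers are in electronic energy in the gas phase. For the second single point, set against B3LYP-D3(BJ)/def2-SVP, ωB97X-D/6-311+G(d,p)//B3LYP-D3(BJ)/def2-SVP raises the barrier, counted from the separated molecules, by 5.5 kcal/mol; both barriers are in electronic energy in the gas phase.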